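What does the transition state of `C=C/[CH:2]=[N+:4](\C)[CH2-:7].CC(C)[C:5]#[CH:6]>>C=C[C@@H:2]1[N:4](C)[CH2:7][C:5](C(C)C)=[CH:6]1` look like, and how high does it lie?

The forecaster judged the ylide on the left to be a very reactive dipole, and it reasoned that even a plain alkyl-substituted alkyne should add to it readily. It thought the vinyl group on C2 would temper that reactivity a little. The forecaster assumed the isopropyl group on C5 would do nothing strong to activate the alkyne. From there the forecaster guessed a figure for the barrier.

It expected the two forming bonds to differ. The forecaster argued that C6 carries only a hydrogen and that C2 is the conjugated end of the dipole, so C2-C6 should be the more advanced bond. It reasoned that C5 bears the branched isopropyl group, so C7-C5 should lag and be noticeably longer. The forecaster expected a strongly exothermic step, since two new carbon-carbon bonds would replace a dipole and a triple bond. It concluded that the transition state should lie early. It pictured both forming distances still well beyond normal bond lengths, with the ylide and the alkyne only slightly distorted. It guessed a distance for each of the two bonds on that picture.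

Now let us go to the calculation, and begin by reading the drawing with care.

The step drawn here, read from left to right, is a 1,3-dipolar cycloaddition of an azomethine ylide to an alkyne.

Partner A is `C=C/[CH:2]=[N+:4](/[CH2-:7])C`, which bears C2, N4 and C7, and partner B is `[CH:6]#[C:5]C(C)C`, which bears C5 and C6. The product drawn on the right is `C=C[C@H:2]1[CH:6]=[C:5](C(C)C)[CH2:7][N:4]1C`, and it holds a ring of five atoms. Two bonds form, C2-C6 and C7-C5, and each joins an end of partner A to a carbon of partner B. C2 keeps the vinyl group and C5 keeps the isopropyl group. N4 keeps its methyl group and stands between C2 and C7 in the ring.

The calculation locates a saddle point with a single imaginary frequency of 324i cm-1, and the path has a single stage. Let us take the distances one bond at a time, beginning with the bond to the terminal alkyne carbon. The path ends at a C2-C6 distance of 1.51 Å at the product end of the path, and the optimised saddle point has a C2-C6 distance of 2.45 Å at the transition state. The forecast of 2.22 Å for C2-C6 proved 0.23 Å too short.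

The methylene end of partner A meets the carbon that bears the isopropyl group. The product side has a C7-C5 distance of 1.51 Å at the product end of the path, and the saddle point has a C7-C5 distance of 2.40 Å at the transition state. The forecast of 2.45 Å for C7-C5 proved 0.05 Å too long, which counts as a hit. Side by side, C7-C5 at the transition state, 2.40 Å, is shorter than C2-C6, 2.45 Å.

Then comes the energy. Unless something else is named, barriers are counted from the separated molecules and given in electronic energy, in the gas phase, at PBE0-D3(BJ)/def2-TZVP//B3LYP-D3(BJ)/def2-SVP. The whole step comes with a reaction energy of -81.0 kcal/mol in electronic energy between the separate, relaxed molecules of the two sides at PBE0-D3(BJ)/def2-TZVP//B3LYP-D3(BJ)/def2-SVP in the gas phase. The step carries a barrier of 5.0 kcal/mol in electronic energy above the complex of the two partners at PBE0-D3(BJ)/def2-TZVP//B3LYP-D3(BJ)/def2-SVP in the gas phase. Next to it stands a barrier of 0.2 kcal/mol in electronic energy above the separated molecules at PBE0-D3(BJ)/def2-TZVP//B3LYP-D3(BJ)/def2-SVP in the gas phase. The blind forecast of 13.0 kcal/mol for the barrier in electronic energy above the separated molecules at PBE0-D3(BJ)/def2-TZVP//B3LYP-D3(BJ)/def2-SVP in the gas phase proved 12.8 kcal/mol too high.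

What remains is the look of the saddle point, so let us ask how far the bonds have come by then. Bond orders are Wiberg bond orders in the IAO basis and charges are IAO charges, at B3LYP-D3(BJ)/def2-SVP. The two new bonds stand at a C2-C6 bond order of 0.21 at the transition state and a C7-C5 bond order of 0.24. Partner A has a C2-N4 bond order of 1.28 and an N4-C7 bond order of 1.32, and partner B has a C6-C5 bond order of 2.61.

How much charge has crossed between the two molecules? Partner A has given up 0.11 e of charge at the transition state, and partner B has taken up 0.11 e of charge at the transition state. At the methylene carbon the calculation shows -0.34 e on C7 at the reactant end of the path and -0.28 e on C7 at the transition state.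

And what of the motion across the saddle point? C2-C6 makes up 38% of the stretching of the two forming bonds in the imaginary mode, and C7-C5 makes up 62% of the stretching of the two forming bonds in the imaginary mode.

Last, the progress of each new bond. C2-C6 stands at 20% of its change in bond order at the transition state, and C7-C5 stands at 23% of its change in bond order. On average the two forming bonds stand at 21% of their change in bond order. C7-C5 and C2-C6 are about equally far along at the transition state. The blind forecast that the transition state would be early holds: the saddle point is early.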